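`CC(C)(C)/[CH:8]=[CH:1]/[CH2:4][B:6](Cl)Cl>>CC(C)(C)[C@@H:8]([CH:1]=[CH2:4])[B:6](Cl)Cl`

`N#CC/[CH:8]=[CH:1]/[CH2:4][B:6](Cl)Cl>>N#CC[C@H:8]([CH:1]=[CH2:4])[B:6](Cl)Cl`

As drawn, from left to right, either reaction is a 1,3-borotropic shift of an allylboron compound.

One group separates the two structures: the group on C8, a tert-butyl group in the tert-butyl member and a cyanomethyl group, a methylene carbon bearing a cyano group, in the cyanomethyl member. The remaining atoms are drawn alike. Each reactant is an open chain in which C8 and C1 share a carbon-carbon double bond and C1 carries the methylene carbon C4. C4 bears the boron atom B6, and B6 bears two chlorine atoms. In both members, B6-C8 forms and B6-C4 breaks: the boron atom moves from one end of the three-carbon allyl unit, C4, to the other end, C8. In the same step, C4-C1 rises to a double bond and C1-C8 drops to a single bond. The changed group stands directly on a reacting atom, C8, the atom that receives the new bond to boron. Each product has a terminal vinyl group, made up of C1 and C4, attached to C8. C8 is now a stereocentre carrying one hydrogen atom, the vinyl group, the boron atom with its two chlorine atoms, and the changed group.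

All barriers here are electronic energies from one level, B3LYP-D3(BJ)/def2-SVP; the zero of both barriers is the reactant at its lowest located minimum; at 1.0 kcal/mol or less a gap counts as too close to call; both media use one set of geometries, optimised in the gas phase. In the gas phase, the tert-butyl member has a barrier of 23.9 kcal/mol and the cyanomethyl member one of 24.7 kcal/mol; the gap, 0.8 kcal/mol, is too close to call. In a conductor-like polarizable continuum model of acetonitrile one finds a barrier of 20.9 kcal/mol for the tert-butyl member and of 22.1 kcal/mol for the cyanomethyl member: the two lie 1.2 kcal/mol apart, and the tert-butyl member has the lower barrier. The barriers move by -3.0 kcal/mol for the tert-butyl member and by -2.6 kcal/mol for the cyanomethyl member between the gas phase and the conductor-like model of acetonitrile; the cyanomethyl member's barrier less the tert-butyl member's makes a gap of +0.8 kcal/mol before the change and of +1.2 kcal/mol after, a move of 0.4 kcal/mol. Across 130 counted pairs of 95 reactions in this class, the sizes of the moves have these medians: 2.6 kcal/mol for a barrier, 0.3 kcal/mol for a gap; for eight of ten gaps the move is 0.5 kcal/mol or less; taken over the 88 pairs whose gap is called in the gas phase: the same order in the conductor-like model of acetonitrile in 82, the other order in none, too close to call in 6; the class's count takes in this pair too. As for a further pair of this class, carry the gap over from the gas phase to the conductor-like model of acetonitrile unchanged and allow 0.5 kcal/mol, which covers eight cases of ten; a single barrier is another matter: its median move, 2.6 kcal/mol, is at least twice the gap's, 0.3 kcal/mol; the 0.5 kcal/mol comes from the spread of the gaps' moves and says nothing of the error of the continuum model. Worked on this pair: a move of 0.4 kcal/mol, within the allowance of 0.5 kcal/mol; too close to call in the gas phase, the pair's order is called in the conductor-like model of acetonitrile: the tert-butyl member has the lower barrier.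

How often such an estimate holds was counted on some computed cases of the class; for further cases it may hold less often.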